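`C[SiH:8](C)[O:1]/[CH:7]=[CH:9]\[CH:4]=[N:2]\CC#N`

Notes to self on this silyl step. Si8 carries two methyl groups and one hydrogen, and on the left it is bonded to O1. The other reacting heteroatom, N2, carries a cyanomethyl group, a methylene linking N2 to a cyano group. The three carbons between the two heteroatoms, C7, C9 and C4, each bear one hydrogen and no further substituent.

The step as drawn: `C[SiH:8](C)[O:1]/[CH:7]=[CH:9]\[CH:4]=[N:2]\CC#N>>C[SiH:8](C)[N:2](CC#N)/[CH:4]=[CH:9]\[CH:7]=[O:1]`.

As drawn, from left to right, this step is a 1,5-shift of a silyl group from oxygen to nitrogen.

The reactant is a silyl enol ether with an imine at the far end of its chain of five atoms: O1 is on C7, C7 is double-bonded to C9, C9 is singly bonded to C4, and C4 is double-bonded to N2. The product is an aldehyde, with C7 as the carbonyl carbon and O1 as the carbonyl oxygen, and its N2 is an amine nitrogen with three substituents: Si8, C4 and the methylene of the cyanomethyl group. On the product side, N2-Si8 is a new bond, and O1-Si8 is gone. C7-O1 rises to a double bond, and C4-C9 rises to a double bond. N2-C4 drops to a single bond, and C9-C7 drops to a single bond.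

The two levels differ in how the energy is computed, not in the structures: the geometries are those of B3LYP-D3(BJ)/def2-SVP; electronic energies in the gas phase are used throughout; each reaction energy is taken between the reactant and the product, each at its lowest located minimum.

The reaction energy of this step is 3.8 kcal/mol at M06-2X/def2-TZVP, 1.8 kcal/mol at ωB97M-V/def2-TZVP: the reaction energy shifts by -2.0 kcal/mol.

Over 66 counted steps of this class, the median shift is -1.4 kcal/mol and eight of ten fall between -2.1 kcal/mol and -0.7 kcal/mol; this step, one of those counted, lies inside that span.

For a further step in this class, take 1.4 kcal/mol off its reaction energy at M06-2X/def2-TZVP to estimate the one at ωB97M-V/def2-TZVP, with a margin of 0.7 kcal/mol, that span's farthest reach from its median; that margin is on the change of level alone.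

Worked on this step, 3.8 kcal/mol less 1.4 kcal/mol makes 2.4 kcal/mol, where ωB97M-V/def2-TZVP gives 1.8 kcal/mol, 0.6 kcal/mol away, inside the margin.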